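Picture yourself handed two drawings and nothing else. The forecaster's first thought on seeing them was that the hydroxyl group would have to walk from one ring carbon to its neighbour. Here is the whole step, so you can follow along: `c1c[nH:9][cH:3][c:7]1[OH:8]>>C1=[C-:7][C@H:3]([OH:8])[NH:9][CH+]1`. The reactant is `[OH:8][c:7]1cc[nH:9][cH:3]1`, a five-membered ring with one nitrogen and a hydroxyl group on C7. In the product, `[OH:8][C@H:3]1[C-:7]=C[CH+][NH:9]1`, the same oxygen sits on C3, the carbon next to N9.

What must happen to the bonds? You can read that off the drawings. O8-C3 forms. O8-C7 breaks. C3 and C7 are joined to each other, so the oxygen and these two carbons make up a ring of three atoms at the crossing point. The product as drawn carries a formal negative charge on C7 and a formal positive charge on the carbon on the other side of the nitrogen, and C3 now has four single bonds.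

Now the forecaster's reasoning. The forecaster pictured the oxygen passing over the edge between the two carbons while partly bound to both. It reasoned that the product would give up the special stability of the conjugated ring and would carry separated charges with nothing around to steady them. The forecaster concluded that the product should lie high above the reactant, and that the barrier should therefore be very large. The forecaster thought the nitrogen lone pair and the oxygen lone pairs might help somewhat, but it reasoned that they could not make up for the cost. From the same argument it expected a late transition state. The new bond to C3 should then be close to its final length, and the old bond to C7 should already be strongly stretched.

So much for the expectation. What does the geometry look like? Begin with the ends of the path, where the calculation gives O8-C7 measuring 1.36 Å at the reactant end of the path and O8-C3 measuring 1.39 Å at the product end of the path. At the saddle point the oxygen is held by both carbons, with O8-C3 at 1.71 Å and O8-C7 at 1.73 Å at the transition state.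

How far have the bonds changed there? You need one convention before the answer: charges are IAO charges and bond orders are Wiberg bond orders in the IAO basis, at B3LYP-D3(BJ)/def2-SVP. The calculation gives a bond order of 0.56 for O8-C3 at the transition state and a bond order of 0.61 for O8-C7. Averaged over the pair, on average the two forming and breaking bonds stand at 48% of their change in bond order. As for the course of the change, along the path the bonds change in one stage.

Where does the charge go? Look at C7, the carbon that the oxygen leaves. The calculation gives a charge of 0.16 e on C7 at the reactant end of the path and then a charge of -0.26 e on C7 at the transition state. For C3, the receiving carbon, it gives a charge of -0.16 e on C3 at the reactant end of the path and a charge of 0.15 e on C3 at the transition state.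

Now you can ask how high the crossing lies. A word on the bookkeeping: what follows is electronic energy at M06-2X/def2-TZVP on geometries from B3LYP-D3(BJ)/def2-SVP in the gas phase wherever nothing else is named, with each barrier counted from the minimum at the reactant end of the path. For the climb the calculation gives a barrier of 94.9 kcal/mol in electronic energy above the minimum at the reactant end of the path at M06-2X/def2-TZVP//B3LYP-D3(BJ)/def2-SVP in the gas phase. For the product side it gives a reaction energy of 64.6 kcal/mol in electronic energy between the minima at the two ends of the path at M06-2X/def2-TZVP//B3LYP-D3(BJ)/def2-SVP in the gas phase. You may want to know what other functionals make of this geometry: the same saddle point gives a barrier in electronic energy above the minimum at the reactant end of the path in the gas phase of 96.3 kcal/mol at B3LYP-D3(BJ)/def2-SVP, 90.9 kcal/mol at ωB97M-V/def2-TZVP and 94.9 kcal/mol at M06-2X/def2-TZVP.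

That leaves the verdicts, item by item. On the height: the blind forecast of 80.0 kcal/mol for the barrier in electronic energy above the minimum at the reactant end of the path at M06-2X/def2-TZVP//B3LYP-D3(BJ)/def2-SVP in the gas phase came out 14.9 kcal/mol too low. On the forming bond: the blind forecast of 1.60 Å for O8-C3 at the transition state came out 0.11 Å too short, which counts as a hit. On the breaking bond: the forecast of 2.05 Å for O8-C7 came out 0.32 Å too long. On the place of the saddle point along the path: the blind forecast that the transition state would be late does not hold: this is a central transition state.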